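Around the reacting atoms of `C/[C:6](=[N:9]\C1OCCO1)[O:2][c:8]1ccccc1>>C[C:6]([N:9](C1OCCO1)[c:8]1ccccc1)=[O:2]` stand a methyl group on C6, a phenyl ring attached through C8, and a dioxolane ring on N9. As drawn, from left to right, this step is a Chapman rearrangement.

The reactant `C/[C:6](=[N:9]\C1OCCO1)[O:2][c:8]1ccccc1` is an imidate. C6 has three neighbours, namely the methyl carbon, O2 and N9, and its bond to N9 is drawn double. O2 is a bridging oxygen, with single bonds to C6 and to C8, the ipso carbon of the phenyl ring. N9 has two neighbours, C6 and a carbon of the dioxolane. That ring has five members, three carbons and two oxygens. The ring carbon attached to N9 stands between the two ring oxygens and bears one hydrogen, while the other two ring carbons form an ethylene bridge between the oxygens. The phenyl ring carries no further substituent. Reactant and product are isomers, and neither side bears a formal charge. In this step, C8-N9 forms and C8-O2 breaks, so the phenyl ring passes from oxygen to nitrogen, attached through the same carbon C8. O2-C6 rises to a double bond, and C6-N9 drops to a single bond. The methyl group and the dioxolane ring keep all their bonds. The product `C[C:6](=[O:2])[N:9]([c:8]1ccccc1)C1OCCO1` is a tertiary amide: O2 is now a carbonyl oxygen on C6, and N9 bears three carbon substituents, namely the acetyl carbon C6, the phenyl carbon C8 and the dioxolane ring carbon.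

Geometries from B3LYP-D3(BJ)/def2-SVP; on them electronic energies in the gas phase, barriers from the reactant at its lowest located minimum. 41.3 kcal/mol at B3LYP-D3(BJ)/def2-SVP, 41.7 kcal/mol at ωB97M-V/def2-TZVP: this step's barrier moves by +0.4 kcal/mol between the two. The class's own record, 102 steps computed alike: a median move of +0.3 kcal/mol, eight of ten from -0.8 kcal/mol to +1.2 kcal/mol: this step lies inside that span. The class's median move, +0.3 kcal/mol, is small: what counts on a next step of this class computed alike is the allowance: the barrier at B3LYP-D3(BJ)/def2-SVP with the median added came within 1.1 kcal/mol of the barrier at ωB97M-V/def2-TZVP in eight of ten or more of these steps. This step's own sum, 41.6 kcal/mol, misses its barrier at ωB97M-V/def2-TZVP by 0.1 kcal/mol: within the allowance.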